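Start at the reactant end of the path, and keep the drawing in front of you: `CC(C)(C)[C:8]1=[CH:2][CH:3]=[CH:4][C@:7]1(C)[CH:1]=O>>CC(C)(C)[C@@:8]1([CH:1]=O)[CH:2]=[CH:3][CH:4]=[C:7]1C`. You are looking at a ring of five carbons: count C8, C2, C3, C4 and C7. On the left, C7 carries a methyl group and a formyl group, and the carbon of that formyl group is C1. C8, the ring neighbour of C7, carries a tert-butyl group. C2, C3 and C4 each carry one hydrogen. The ring double bonds on the left are C8-C2 and C3-C4. Now look at the right side. The formyl group stands on C8 beside the tert-butyl group, and C7 has its methyl group alone. C7 and C8 are neighbours, so C1 moves by one ring position. The methyl group stays on C7 and the tert-butyl group stays on C8, on both sides of the arrow. Read the bonds off the two drawings. C1-C8 forms and C1-C7 breaks. C8-C2 drops to a single bond, and C3-C4 drops to a single bond. C7-C4 rises to a double bond, and C2-C3 rises to a double bond.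

As drawn, from left to right, this step is a [1,5]-sigmatropic shift of an acyl group around a cyclopentadiene ring.

You need two conventions for the walk along the path. Here the level is B3LYP-D3(BJ)/def2-SVP in the gas phase, energies are told in electronic energy and a barrier is measured from the minimum at the reactant end of the path, save where something else is named. By bond order is meant the Wiberg bond order in the IAO basis, by charge the IAO charge.

Keep your eye on C1, C7 and C8. For C1-C8 and C1-C7, at 1% of the stretch of the path in which the bonds change, the electronic energy at B3LYP-D3(BJ)/def2-SVP in the gas phase is 1.8 kcal/mol above the minimum at the reactant end of the path, with C1-C8 at 2.29 Å (bond order 0.08), C1-C7 at 1.57 Å (0.87).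

Where does the transition state lie? The transition state comes at 53% of the stretch of the path in which the bonds change. How high does it stand? The path has a barrier that comes to 13.6 kcal/mol in electronic energy above the minimum at the reactant end of the path at B3LYP-D3(BJ)/def2-SVP in the gas phase. Right beside that stands a barrier that comes to 14.4 kcal/mol in electronic energy above the minimum at the reactant end of the path at ωB97M-V/def2-TZVP//B3LYP-D3(BJ)/def2-SVP in the gas phase.

You can also ask about the bonds at that same point. How far have C1-C8 and C1-C7 changed there? At the transition state the two forming and breaking bonds stand, on average, at 50% of their change in bond order; under 40% counts as early and over 60% as late, so it is central; the per cent of the stretch measures something else, the place on the way.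

Walk on along the path with C1 in view. What do you find at C1-C8 and C1-C7 further along? At 74% of the stretch of the path in which the bonds change, the electronic energy at B3LYP-D3(BJ)/def2-SVP in the gas phase is 6.5 kcal/mol above the minimum at the reactant end of the path, with C1-C8 at 1.64 Å (bond order 0.79), C1-C7 at 2.11 Å (0.16). From the point at 74% of that stretch the energy has 7.4 kcal/mol yet to fall to the minimum at the product end of the path. For the step as a whole, the calculation has a reaction energy of -0.9 kcal/mol in electronic energy between the minima at the two ends of the path at B3LYP-D3(BJ)/def2-SVP in the gas phase.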